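`CC(=O)O/[CH:2]=[CH:6]/[CH:3]=[CH2:9].CO/[CH:5]=[CH:4]/C#N`

The ring of atoms in which the bonds change is made of C2, C6, C3, C9, C4 and C5, and the reaction as drawn is `CC(=O)O/[CH:2]=[CH:6]/[CH:3]=[CH2:9].CO/[CH:5]=[CH:4]/C#N>>CO[C@H:5]1[C@@H:2](OC(C)=O)[CH:6]=[CH:3][CH2:9][C@@H:4]1C#N`. At the saddle point these reacting atoms form a ring of six atoms, and its shape is exo, with the cyano group as the reference group. What can be read off the structures alone? Two bonds form, C9-C4 and C2-C5. C3-C6 rises to a double bond. C9-C3 drops to a single bond, C6-C2 drops to a single bond, and C4-C5 drops to a single bond. In the product C2 bears the acetoxy group, C5 the methoxy group and C4 the cyano group. As drawn, from left to right, this step is a Diels-Alder reaction.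

A sceptic asks next where the structures come from. The saddle point and the minima on both sides were optimised at B3LYP-D3(BJ)/def2-SVP in the gas phase, and each further level here is a single point on those geometries. Two questions stay open. How high is the barrier at the level of the optimisation? And how far does the number differ at each of the others?

Unless something else is named, an energy here is an electronic energy at B3LYP-D3(BJ)/def2-SVP in the gas phase and a barrier is counted from the separated molecules. For this step the calculation gives a barrier of 19.9 kcal/mol in electronic energy above the separated molecules at B3LYP-D3(BJ)/def2-SVP in the gas phase. What about the two sides of the reaction? They are separated by a -38.2 kcal/mol reaction energy in electronic energy between the separate, relaxed molecules of the two sides at B3LYP-D3(BJ)/def2-SVP in the gas phase.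

Can one number be trusted alone? Take B3LYP-D3(BJ)/def2-TZVP next. On those geometries the step carries a barrier of 24.1 kcal/mol in electronic energy above the separated molecules at B3LYP-D3(BJ)/def2-TZVP//B3LYP-D3(BJ)/def2-SVP in the gas phase. In electronic energy in the gas phase, the change from B3LYP-D3(BJ)/def2-SVP to B3LYP-D3(BJ)/def2-TZVP//B3LYP-D3(BJ)/def2-SVP raises the barrier, counted from the separated molecules, by 4.2 kcal/mol. The two sides now stand at a -30.6 kcal/mol reaction energy in electronic energy between the separate, relaxed molecules of the two sides at B3LYP-D3(BJ)/def2-TZVP//B3LYP-D3(BJ)/def2-SVP in the gas phase.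

What of M06-2X/6-311+G(d,p)? On the same geometries it returns a barrier of 23.3 kcal/mol in electronic energy above the separated molecules at M06-2X/6-311+G(d,p)//B3LYP-D3(BJ)/def2-SVP in the gas phase. In electronic energy in the gas phase, the change from B3LYP-D3(BJ)/def2-SVP to M06-2X/6-311+G(d,p)//B3LYP-D3(BJ)/def2-SVP raises the barrier, counted from the separated molecules, by 3.4 kcal/mol. For the two sides the entry is a -41.3 kcal/mol reaction energy in electronic energy between the separate, relaxed molecules of the two sides at M06-2X/6-311+G(d,p)//B3LYP-D3(BJ)/def2-SVP in the gas phase.

And M06-2X/def2-TZVP, with its other basis set? Here the step carries a barrier of 25.7 kcal/mol in electronic energy above the separated molecules at M06-2X/def2-TZVP//B3LYP-D3(BJ)/def2-SVP in the gas phase. In electronic energy in the gas phase, the change from B3LYP-D3(BJ)/def2-SVP to M06-2X/def2-TZVP//B3LYP-D3(BJ)/def2-SVP raises the barrier, counted from the separated molecules, by 5.8 kcal/mol. Its two sides are separated by a -38.0 kcal/mol reaction energy in electronic energy between the separate, relaxed molecules of the two sides at M06-2X/def2-TZVP//B3LYP-D3(BJ)/def2-SVP in the gas phase.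

One level remains to be asked, ωB97X-D/def2-TZVP. On the same geometries it comes to a barrier of 27.8 kcal/mol in electronic energy above the separated molecules at ωB97X-D/def2-TZVP//B3LYP-D3(BJ)/def2-SVP in the gas phase. The step has a -38.4 kcal/mol reaction energy in electronic energy between the separate, relaxed molecules of the two sides at ωB97X-D/def2-TZVP//B3LYP-D3(BJ)/def2-SVP in the gas phase. In electronic energy in the gas phase, the change from B3LYP-D3(BJ)/def2-SVP to ωB97X-D/def2-TZVP//B3LYP-D3(BJ)/def2-SVP raises the barrier, counted from the separated molecules, by 7.9 kcal/mol.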